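`c1cncc([C:6](/[CH:4]=[CH:3]\[CH:1]=[CH2:8])=[CH2:2])c1`

Before any number, what has to happen to the bonds? One bond has to be made: C8-C2 forms, joining the two methylene ends of the chain in `c1cncc([C:6](/[CH:4]=[CH:3]\[CH:1]=[CH2:8])=[CH2:2])c1`. Nothing is broken outright. C8-C1 drops to a single bond, C3-C4 drops to a single bond, and C6-C2 drops to a single bond. Between them, C1-C3 rises to a double bond and C4-C6 rises to a double bond. The outcome is `c1cncc([C:6]2=[CH:4][CH:3]=[CH:1][CH2:8][CH2:2]2)c1`, a six-membered ring that holds C6, C4, C3, C1, C8 and C2. The pyridyl ring stays on C6 throughout and takes no part in the list of changes.

That much can be read from the drawings. What cannot be read from them? Where on the path does the transition state lie? Do the six bonds change in one go or in separate episodes? How high is the climb? And how long is C8-C2 at the places where the energy is asked for?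

To speak of how far a bond has come, a yardstick is needed: bond orders are Wiberg bond orders in the IAO basis and charges are IAO charges. To speak of energies, a convention is needed as well: unless something else is named, an energy here is an electronic energy at B3LYP-D3(BJ)/def2-SVP in the gas phase, and a barrier is counted from the minimum at the reactant end of the path.

Now walk from the reactant end. The thing to look at on the way up is the gap between the two methylene carbons and what has been paid by then. In the calculation, 26% into the stretch of the path in which the bonds change, the electronic energy at B3LYP-D3(BJ)/def2-SVP in the gas phase stands at 13.0 kcal/mol above the minimum at the reactant end of the path; C8-C2 is 2.56 Å long (bond order 0.14).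

What must be known next is where the top is. On the computed path, the transition state comes at 50% of the stretch of the path in which the bonds change. Asked in terms of the bonds, judged by how far the bond changes have come, the transition state is central. For the new bond itself, C8-C2 is half changed at 55% of the stretch of the path in which the bonds change.

Then the question of sequence among the six changes. Along the path the bonds change in one stage.

How high is the top? The path's own answer is an 18.4 kcal/mol barrier in electronic energy above the minimum at the reactant end of the path at B3LYP-D3(BJ)/def2-SVP in the gas phase. A sceptic asks whether a second method on the same geometries gives the same figure, and that check returns a 23.0 kcal/mol barrier in electronic energy above the minimum at the reactant end of the path at ωB97M-V/def2-TZVP//B3LYP-D3(BJ)/def2-SVP in the gas phase.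

One place remains to be inspected, close to the product end. There the things to look at are once again the distance between C8 and C2, its bond order, and on which side of the starting minimum the energy stands. The computed path has it that 96% into the stretch of the path in which the bonds change, the electronic energy at B3LYP-D3(BJ)/def2-SVP in the gas phase stands at 7.3 kcal/mol below the minimum at the reactant end of the path; C8-C2 is 1.70 Å long (bond order 0.95).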